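We begin by reading the groups off the board: `N#CC[C:1]#[N+:3][S-:9].C/[N:2]=[CH:8]/CC(F)F>>C[N:2]1[S:9][N:3]=[C:1](CC#N)[C@H:8]1CC(F)F`. On the left partner, C1 carries the cyanomethyl group and is triple-bonded to N3, and N3 in turn carries S9, with the formal positive charge on N3 and the formal negative charge on S9. On the right partner, N2 carries a methyl group, and C8 carries a hydrogen and a difluoroethyl chain. The product has a five-membered ring. Two bonds form, C1-C8 and S9-N2. C8-N2 drops to a single bond, and C1-N3 is drawn as a double bond in the product.

The step drawn here, read from left to right, is a 1,3-dipolar cycloaddition of a nitrile sulfide to an imine. This way round is computed here as a rival to the other one; whether partners of these two kinds take it in an experiment is not said here.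

Now let us put our questions on the board. How high is the saddle point between these partners and this product? How many different numbers can we honestly quote for that one saddle point? And where does the step end up?

Energies are given in electronic energy at ωB97M-V/def2-TZVP//B3LYP-D3(BJ)/def2-SVP in the gas phase, unless something else is named, and a barrier is counted from the separated molecules. In the calculation, the saddle point has a barrier of 11.7 kcal/mol in electronic energy above the separated molecules at ωB97M-V/def2-TZVP//B3LYP-D3(BJ)/def2-SVP in the gas phase.

We keep the same saddle point and change only the kind of energy, one entry at a time. With zero-point energy included, the computed entry is a barrier of 12.8 kcal/mol in electronic energy with zero-point energy above the separated molecules at ωB97M-V/def2-TZVP//B3LYP-D3(BJ)/def2-SVP in the gas phase. Enthalpy is the next line, and there we write a barrier of 12.1 kcal/mol in enthalpy above the separated molecules at ωB97M-V/def2-TZVP//B3LYP-D3(BJ)/def2-SVP in the gas phase. Free energy comes next, and the saddle point has a barrier of 26.5 kcal/mol in free energy (harmonic, 1 atm) above the separated molecules at ωB97M-V/def2-TZVP//B3LYP-D3(BJ)/def2-SVP in the gas phase. Let us take up the treatment of the low modes, which brings us to a barrier of 27.1 kcal/mol in free energy (low modes after Grimme, 1 atm) above the separated molecules at ωB97M-V/def2-TZVP//B3LYP-D3(BJ)/def2-SVP in the gas phase.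

One choice remains on our board. The standard state of a free energy for dissolved molecules is the reference concentration at which each species is counted, a fixed amount per litre in place of a fixed gas pressure. With that reference, the harmonic line reads as a barrier of 24.6 kcal/mol in free energy (harmonic, 1 M) above the separated molecules at ωB97M-V/def2-TZVP//B3LYP-D3(BJ)/def2-SVP in the gas phase. Our last entry for the saddle point is a barrier of 25.2 kcal/mol in free energy (low modes after Grimme, 1 M) above the separated molecules at ωB97M-V/def2-TZVP//B3LYP-D3(BJ)/def2-SVP in the gas phase.

Where does the step lead? The step shows a -21.9 kcal/mol reaction energy in electronic energy between the minima at the two ends of the path at B3LYP-D3(BJ)/def2-SVP in the gas phase. It has a -33.4 kcal/mol reaction energy in electronic energy between the minima at the two ends of the path at ωB97M-V/def2-TZVP//B3LYP-D3(BJ)/def2-SVP in the gas phase.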